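Start at the reactant end of the path, with `O=[c:9]1[o:3][c:7](-c2ccc(-c3ccoc3)cc2)[n:4][s:2]1` as drawn. The core is a five-membered ring made of C9, O3, C7, N4 and S2. C9 carries the carbonyl oxygen outside the ring and is bonded to O3 and S2. C7 is bonded to O3 and N4 and carries a benzene ring, and that benzene ring bears a furan ring at its opposite position. N4 is bonded to S2, and that link closes the ring. As a synthetic chemist I look at this drawing and see a heterocycle holding a carbon dioxide unit inside it: C9, O3 and the carbonyl oxygen are all there already.

Now the reaction as drawn: `O=[c:9]1[o:3][c:7](-c2ccc(-c3ccoc3)cc2)[n:4][s:2]1>>O=[C:9]=[O:3].c1cc(-c2ccc([C:7]#[N+:4][S-:2])cc2)co1`. As drawn, from left to right, this step is a loss of carbon dioxide from a 1,3,4-oxathiazol-2-one to a nitrile sulfide.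

Compare the two sides atom by atom. C7-O3 breaks and S2-C9 breaks, so two ring bonds go, and the ring opens into two molecules. C9 leaves with O3 and the carbonyl oxygen as carbon dioxide, and C9-O3 rises to a double bond. C7, N4 and S2 stay with the benzene ring as an open chain, drawn with a triple bond between C7 and N4 and with S2 on the end. The benzene ring and the furan ring are drawn alike on both sides. For anyone planning around this ring, the breaks in C7-O3 and S2-C9 are the things to follow.

To keep the books straight, the level is B3LYP-D3(BJ)/def2-SVP in the gas phase and the energies are given in electronic energy, unless something else is named; a barrier is counted from the minimum at the reactant end of the path. On the bonds, by bond order is meant the Wiberg bond order in the IAO basis.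

Here the bonds to watch are C7-O3 and S2-C9. At 1% of the stretch of the path in which the bonds change the electronic energy at B3LYP-D3(BJ)/def2-SVP in the gas phase is 6.1 kcal/mol above the minimum at the reactant end of the path, with C7-O3 at 1.46 Å (bond order 0.96), S2-C9 at 1.84 Å (0.98).

Do C7-O3 and S2-C9 break together or one after the other? Along the path C7-O3 changes before S2-C9. C7-O3 reaches half of its change at 32% of the stretch of the path in which the bonds change, and S2-C9 reaches half of its change at 48% of that stretch.

Where does the transition state lie? The transition state lies at 48% of that stretch. Judged by how far the bond changes have come, the transition state is late.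

How high is the transition state? The calculation finds a barrier in electronic energy above the minimum at the reactant end of the path at B3LYP-D3(BJ)/def2-SVP in the gas phase that comes to 33.6 kcal/mol. Beside that stands a barrier in electronic energy above the minimum at the reactant end of the path at ωB97M-V/def2-TZVP//B3LYP-D3(BJ)/def2-SVP in the gas phase that comes to 41.2 kcal/mol.

Which of the two ring bonds, C7-O3 or S2-C9, has come further at the transition state? At the transition state, S2-C9 is less advanced than C7-O3. The path has a single stage.

Now return to C7-O3 and S2-C9. At 99% of the stretch of the path in which the bonds change the electronic energy at B3LYP-D3(BJ)/def2-SVP in the gas phase is 19.0 kcal/mol above the minimum at the reactant end of the path, with C7-O3 at 2.49 Å (bond order 0.02), S2-C9 at 2.71 Å (0.11). At 99% of that stretch the path is not yet at its end: the energy there lies 10.5 kcal/mol above the minimum at the product end of the path. The step carries an 8.5 kcal/mol reaction energy in electronic energy between the minima at the two ends of the path at B3LYP-D3(BJ)/def2-SVP in the gas phase.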